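The question is which end of the ylide `C=C/[CH:7]=[N+:4](/C)[CH2-:8]` bonds to which end of the alkyne `Br[C:9]#[CH:3]`, and what barrier each of the two orientations has.

Start with the groups on the reacting atoms. In the ylide, C7 carries a vinyl group and a hydrogen and is double-bonded to N4. N4 carries a methyl group and the formal positive charge. C8 is a bare methylene end with the formal negative charge. In the alkyne, C9 carries the bromine and C3 carries a hydrogen. C7 and C9 are thus the substituted carbons of the two partners, while C8 and C3 are the unsubstituted ones.

Two new carbon-carbon bonds form on either path, and a ring of five atoms closes through N4. The two paths differ in how the ends are paired. The substituted carbon at substituted carbon path is `C=C/[CH:7]=[N+:4](/C)[CH2-:8].Br[C:9]#[CH:3]>>C=C[C@@H:7]1[N:4](C)[CH2:8][CH:3]=[C:9]1Br`: it forms C7-C9 and C8-C3 and leads to `C=C[C@H:7]1[C:9](Br)=[CH:3][CH2:8][N:4]1C`, with the bromine on the ring carbon next to C7. The substituted carbon at unsubstituted carbon path is `C=C/[CH:7]=[N+:4](/C)[CH2-:8].Br[C:9]#[CH:3]>>C=C[C@H:7]1[N:4](C)[CH2:8][C:9](Br)=[CH:3]1`: it forms C7-C3 and C8-C9 and leads to `C=C[C@@H:7]1[CH:3]=[C:9](Br)[CH2:8][N:4]1C`, with the bromine on the ring carbon next to C8. In both products, C7-N4 drops to a single bond and the triple bond between C3 and C9 is left as a ring double bond.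

The forecaster reasoned that the vinyl group would spread out the charge at C7 and leave C8 as the reactive end of the ylide. The forecaster expected that C3, remote from the bromine, would be the alkyne carbon most receptive to nucleophilic approach. It reasoned that the best early contact would be C8 with C3, and that C7 would then have to close onto C9. The forecaster judged that placing the vinyl-bearing carbon next to the bromine-bearing carbon would carry a penalty smaller than this orbital advantage. The forecaster expected that the substituted carbon at substituted carbon path would have the lower barrier.

Unless the sentence names something else, read every energy as electronic energy at ωB97M-V/def2-TZVP on geometries from B3LYP-D3(BJ)/def2-SVP in the gas phase and every barrier as measured from the separated molecules. The blind forecast that the substituted carbon at substituted carbon path would have the lower barrier does not hold: the barrier in electronic energy above the separated molecules at ωB97M-V/def2-TZVP//B3LYP-D3(BJ)/def2-SVP in the gas phase on the substituted carbon at unsubstituted carbon path, -0.1 kcal/mol, and that on the substituted carbon at substituted carbon path, -0.3 kcal/mol, are about the same.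

The new bonds of each path can now be followed to the saddle point, where the reacting atoms form a ring of five atoms. Charges are IAO charges and bond orders are Wiberg bond orders in the IAO basis, at B3LYP-D3(BJ)/def2-SVP. C7-C9 has made 14% of its change in bond order at the transition state of the substituted carbon at substituted carbon path, and C8-C3 has made 17% of its change in bond order. At the transition state of the substituted carbon at substituted carbon path, C8-C3 and C7-C9 are about equally far along. On the other fork, C7-C3 has made 12% of its change in bond order at the transition state of the substituted carbon at unsubstituted carbon path, and C8-C9 has made 19% of its change in bond order. As for the position on the path, the transition state is early in both paths.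

Set side by side, the barrier in electronic energy above the separated molecules at ωB97M-V/def2-TZVP//B3LYP-D3(BJ)/def2-SVP in the gas phase of the substituted carbon at substituted carbon path and that of the substituted carbon at unsubstituted carbon path lie 0.2 kcal/mol apart, which counts as about the same. The substituted carbon at substituted carbon path and the substituted carbon at unsubstituted carbon path lie too close to name a winner.

Turning to the ylide carbons, the two paths are about the same in the charge on C7 and the charge on C8, all at the transition state. The alkyne end of the first saddle point shows C9 with a charge of -0.21 e at the transition state of the substituted carbon at substituted carbon path and C3 with a charge of -0.25 e. The alkyne end of the second saddle point shows C9 with a charge of -0.20 e at the transition state of the substituted carbon at unsubstituted carbon path and C3 with a charge of -0.25 e.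

For the two ring products, the reaction energy in electronic energy between the separate, relaxed molecules of the two sides at ωB97M-V/def2-TZVP//B3LYP-D3(BJ)/def2-SVP in the gas phase on the substituted carbon at unsubstituted carbon path, -89.5 kcal/mol, and that on the substituted carbon at substituted carbon path, -89.5 kcal/mol, are about the same. Beside the barriers already given stands a second pair: the barrier in electronic energy above the separated molecules at B3LYP-D3(BJ)/def2-SVP in the gas phase on the substituted carbon at unsubstituted carbon path, -2.3 kcal/mol, and that on the substituted carbon at substituted carbon path, -2.3 kcal/mol, are about the same.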